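Structures come before anything else. The step as drawn: `C[C:6](=O)[O:1]/[C:2](C)=[CH:3]\[C:8](c1ccc(C#N)cc1)=[O:4]>>C[C:6](=O)[O:4]/[C:8](c1ccc(C#N)cc1)=[CH:3]\[C:2](C)=[O:1]`. On the left, O1 carries the acetyl group, and C6 is that group's carbonyl carbon. O1 sits on C2, which also bears a methyl group. C2 is double-bonded to C3, a carbon with one hydrogen. C3 is joined to C8, and C8 holds the carbonyl oxygen O4 and a para-cyanophenyl ring. So the two oxygens sit on C2 and C8, and C3 links those two carbons.

Now I read off the bonds. O4-C6 forms. O1-C6 breaks. C2-O1 rises to a double bond, and O4-C8 drops to a single bond. C8-C3 rises to a double bond, and C3-C2 drops to a single bond. On the right, the methyl end is a ketone and the aryl end carries the acetyl group on oxygen.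

The step drawn here, read from left to right, is a 1,5-shift of an acyl group between the two oxygens of an enol ester of a 1,3-dicarbonyl compound.

I note where the geometries come from. The saddle point and the minima on both sides were optimised at B3LYP-D3(BJ)/def2-SVP. Every other level here is a single point on those geometries. Two things are open. How high is the saddle point? And how far does that number differ from level to level?

Barriers are counted from the reactant at its lowest located minimum; unless something else is named they are given in electronic energy, in the gas phase, at B3LYP-D3(BJ)/def2-SVP.

I begin with the geometry's own level. The calculation gives a 12.1 kcal/mol barrier in electronic energy above the reactant at its lowest located minimum at B3LYP-D3(BJ)/def2-SVP in the gas phase. Between the two sides, I have a reaction energy of 0.3 kcal/mol in electronic energy between the separate, relaxed molecules of the two sides at B3LYP-D3(BJ)/def2-SVP in the gas phase.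

Next I hold the basis set and switch the functional. That brings me to ωB97X-D/def2-SVP. This single point yields a 14.8 kcal/mol barrier in electronic energy above the reactant at its lowest located minimum at ωB97X-D/def2-SVP//B3LYP-D3(BJ)/def2-SVP in the gas phase. For the two sides, I write down a reaction energy of 0.6 kcal/mol in electronic energy between the separate, relaxed molecules of the two sides at ωB97X-D/def2-SVP//B3LYP-D3(BJ)/def2-SVP in the gas phase. Set against B3LYP-D3(BJ)/def2-SVP, ωB97X-D/def2-SVP//B3LYP-D3(BJ)/def2-SVP raises the barrier, counted from the reactant at its lowest located minimum, by 2.8 kcal/mol, both in electronic energy in the gas phase.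

Now I hold that functional and switch the basis set. That brings me to ωB97X-D/def2-TZVP. Here the saddle point comes out with a 14.6 kcal/mol barrier in electronic energy above the reactant at its lowest located minimum at ωB97X-D/def2-TZVP//B3LYP-D3(BJ)/def2-SVP in the gas phase. The two sides stand apart by a reaction energy of 0.2 kcal/mol in electronic energy between the separate, relaxed molecules of the two sides at ωB97X-D/def2-TZVP//B3LYP-D3(BJ)/def2-SVP in the gas phase. Set against B3LYP-D3(BJ)/def2-SVP, ωB97X-D/def2-TZVP//B3LYP-D3(BJ)/def2-SVP raises the barrier, counted from the reactant at its lowest located minimum, by 2.5 kcal/mol, both in electronic energy in the gas phase.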